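How high is the barrier of the step `COC(=O)[CH:7]=[N+:8]=[N-:5].C[C:4]#[C:6]C1CCC1>>COC(=O)[C@@H:7]1[N:8]=[N:5][C:6](C2CCC2)=[C:4]1C`, and how far does that number differ from level to level?

Two bonds have to be made, C7-C4 and N5-C6. No drawn bond breaks; C7-N8 drops to a single bond, and C4-C6 drops to a double bond. C7 keeps its hydrogen and the ester group, C4 carries the methyl group, and C6 carries the cyclobutyl ring. C7 joins C4 and N5 joins C6, so a ring of five atoms closes in the drawn product. The step drawn here, read from left to right, is a 1,3-dipolar cycloaddition of a diazo compound to an alkyne.

The saddle point and the minima on both sides were optimised at B3LYP-D3(BJ)/def2-SVP, and every other level here is a single point on those geometries. At the saddle point the reacting atoms form a ring of five atoms, and the carbonyl group on C7 is s-trans. Three questions remain open. How high is the barrier at each level? What reaction energy does each level give? How large is the shift at each level against the geometry's own?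

The setting, unless another is named: electronic energy, B3LYP-D3(BJ)/def2-SVP, the gas phase, with a barrier measured from the separated molecules. The geometry's own level gives a 16.6 kcal/mol barrier at B3LYP-D3(BJ)/def2-SVP in the gas phase, in electronic energy, above the separated molecules. Among the single points, the calculation returns a 24.9 kcal/mol barrier at B3LYP/def2-SVP//B3LYP-D3(BJ)/def2-SVP in the gas phase, in electronic energy, above the separated molecules. Next comes a 19.3 kcal/mol barrier at M06-2X/6-31G(d)//B3LYP-D3(BJ)/def2-SVP in the gas phase, in electronic energy, above the separated molecules. After that stands a 21.0 kcal/mol barrier at M06-2X/6-311+G(d,p)//B3LYP-D3(BJ)/def2-SVP in the gas phase, in electronic energy, above the separated molecules. The remaining single point yields a 21.5 kcal/mol barrier at ωB97X-D/6-311+G(d,p)//B3LYP-D3(BJ)/def2-SVP in the gas phase, in electronic energy, above the separated molecules.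

Now the reaction energies, with the levels in the same sequence. The geometry's own level assigns the step a reaction energy of -46.1 kcal/mol at B3LYP-D3(BJ)/def2-SVP in the gas phase, in electronic energy, between the separate, relaxed molecules of the two sides. The first single point yields a reaction energy of -38.2 kcal/mol at B3LYP/def2-SVP//B3LYP-D3(BJ)/def2-SVP in the gas phase, in electronic energy, between the separate, relaxed molecules of the two sides. Next comes a reaction energy of -51.0 kcal/mol at M06-2X/6-31G(d)//B3LYP-D3(BJ)/def2-SVP in the gas phase, in electronic energy, between the separate, relaxed molecules of the two sides. After that stands a reaction energy of -45.7 kcal/mol at M06-2X/6-311+G(d,p)//B3LYP-D3(BJ)/def2-SVP in the gas phase, in electronic energy, between the separate, relaxed molecules of the two sides. The remaining single point yields a reaction energy of -49.0 kcal/mol at ωB97X-D/6-311+G(d,p)//B3LYP-D3(BJ)/def2-SVP in the gas phase, in electronic energy, between the separate, relaxed molecules of the two sides.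

What remains are the shifts of the barrier, taken level by level. To start with, going from B3LYP-D3(BJ)/def2-SVP to B3LYP/def2-SVP//B3LYP-D3(BJ)/def2-SVP, in electronic energy in the gas phase, raises the barrier, counted from the separated molecules, by 8.3 kcal/mol. Next, going from B3LYP-D3(BJ)/def2-SVP to M06-2X/6-31G(d)//B3LYP-D3(BJ)/def2-SVP, in electronic energy in the gas phase, raises the barrier, counted from the separated molecules, by 2.7 kcal/mol. Then, going from B3LYP-D3(BJ)/def2-SVP to M06-2X/6-311+G(d,p)//B3LYP-D3(BJ)/def2-SVP, in electronic energy in the gas phase, raises the barrier, counted from the separated molecules, by 4.4 kcal/mol. Finally, going from B3LYP-D3(BJ)/def2-SVP to ωB97X-D/6-311+G(d,p)//B3LYP-D3(BJ)/def2-SVP, in electronic energy in the gas phase, raises the barrier, counted from the separated molecules, by 4.9 kcal/mol.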